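Question: for the step `c1(N)n[c:7]([Cl:8])c(c(n1)N)Cc1cc(c(c(OC)c1)OC)OC.c1cc(cc[c:1]1[O-:6])F>>n1c(c([c:7]([O:6][c:1]2ccc(F)cc2)nc1N)Cc1cc(OC)c(c(OC)c1)OC)N.[Cl-:8]`, what is the barrier, and how long are C7-O6 and C7-Cl8 in the transition structure?

Seeing the structures, the forecaster pictured an anion paired with a neutral molecule, held together by weak contacts from the amino groups to the phenoxide oxygen. The forecaster reasoned that this binding would lower the reference point, and that O6 would have to give up these contacts to reach C7. Both effects should add to the barrier. The forecaster judged that the ring nitrogen next to C7 would activate this carbon, but that the two amino groups would push electron density into the ring and strongly reduce its electrophilicity. The para fluorine should leave the phenoxide only slightly less basic, and the forecaster judged it a moderate, fairly stabilised nucleophile. The forecaster expected no deep addition intermediate, since the ring would be poor at holding negative charge and chloride would be a good leaving group. The forecaster pictured a single transition state shaped like a loose adduct. The forming bond to O6 should be well developed there but long. The forecaster reasoned that a deactivated ring would push charge onto the departing chloride early, so C7-Cl8 should be clearly stretched. The forecaster concluded that the electron-rich ring and the lost contacts would be only partly offset by the strong electrostatic attraction between the partners.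

The step is an attack of an anion on an aromatic carbon that carries a halogen.

In the substrate, C7 is part of a six-membered ring with two ring nitrogens, and it is bonded to Cl8 and to one of those nitrogens. As drawn, C7-O6 forms and C7-Cl8 breaks.

Both geometries and energies were obtained with a neural network potential named OrbMol v2. The zero is the partners' complex, in gas-phase free energy (low modes treated after Grimme, 298 K, 1 atm).

The step as a whole has a -14.1 kcal/mol reaction energy, from start to end of the path, the products lying together as one complex. For the height of the saddle point, the computation gives a 17.8 kcal/mol barrier. The blind guess of 23.0 kcal/mol for the barrier ended up 5.2 kcal/mol too high. Only one starting arrangement and conformer of the partners was followed.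

Charges and Wiberg bond orders come from GFN2-xTB. The transition state carries a C7-O6 bond order of 0.44 at the transition state, beside a C1-O6 bond order of 1.24 and a C7-Cl8 bond order of 0.85.

The forming bond comes next, with C7-O6 measuring 1.84 Å in the transition state. The forecast of 1.85 Å for C7-O6 lay 0.01 Å too long. The product has a C7-O6 separation of 1.35 Å at the path's end.

The bond to chlorine remains: the reactants show a C7-Cl8 length of 1.76 Å at the path's start, and the saddle point shows C7-Cl8 at 1.82 Å in the transition structure. The forecast of 2.15 Å for C7-Cl8 lay 0.33 Å too long. The potential was trained to match ωB97M-V/def2-TZVPD. The energy of the saddle point was lowered by three tenths of a kcal/mol, to match DFT on like steps.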